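Look at the step on the board with me: `CC(C)/[CH:2]=[CH:1]/[CH2:5][B:9](C)C>>CC(C)[C@H:2]([B:9](C)C)[CH:1]=[CH2:5]`.

On seeing these structures, the forecaster thought of the empty orbital on boron. You can check what that thought started from: B9 carries two methyl groups and the carbon C5, and no heteroatom stands on it. The step drawn here, read from left to right, is a 1,3-borotropic shift of an allylboron compound.

What can you read straight off the drawing? On the left, B9 sits on C5, the end of the chain, and the double bond joins C1 and C2. On the right, B9 sits on C2, which also carries the isopropyl group, and the double bond joins C1 and C5. B9-C2 forms and B9-C5 breaks. C1-C2 drops to a single bond, and C5-C1 rises to a double bond. The atoms C1, C2 and C5 stay joined in one chain, so the boron moves from one end of that three-carbon unit to the other.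

Now put yourself in the forecaster's place, with no number to hand. How hard should this shift be? The forecaster reasoned that the empty orbital on boron would accept electron density from the alkene. It reasoned that the old boron-carbon bond would donate into the emerging double bond. The forecaster assumed that no charge would build up along the way. It judged that a boron with nothing to quench its empty orbital should shift easily. What about the isopropyl group? The forecaster argued that this group should push the barrier up. It expected the same group to lengthen the forming bond slightly.

And the transition state? The forecaster pictured boron bridging C2 and C5 nearly symmetrically. It expected both boron-carbon distances to be stretched past a normal single bond. It expected the breaking bond to be slightly longer than in a symmetric case, and it expected the forming bond to be comparable. The forecaster concluded that the transition state would be central.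

Now you can turn to the calculation. What follows is electronic energy at ωB97M-V/def2-TZVP on geometries from B3LYP-D3(BJ)/def2-SVP in the gas phase wherever nothing else is named, with each barrier counted from the minimum at the reactant end of the path. How high is the climb? With the saddle point and the minima on both sides kept as optimised at B3LYP-D3(BJ)/def2-SVP, the barrier in electronic energy above the minimum at the reactant end of the path in the gas phase comes to 14.5 kcal/mol at B3LYP-D3(BJ)/def2-SVP, 16.5 kcal/mol at B3LYP-D3(BJ)/def2-TZVP, 9.1 kcal/mol at M06-2X/6-31G(d), 12.8 kcal/mol at ωB97X-D/def2-TZVP and 12.0 kcal/mol at ωB97M-V/def2-TZVP. The blind forecast of 16.0 kcal/mol for the barrier in electronic energy above the minimum at the reactant end of the path at ωB97M-V/def2-TZVP//B3LYP-D3(BJ)/def2-SVP in the gas phase was 4.0 kcal/mol too high.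

Next, compare the two ends of the path. The step carries a 1.8 kcal/mol reaction energy in electronic energy between the minima at the two ends of the path at ωB97M-V/def2-TZVP//B3LYP-D3(BJ)/def2-SVP in the gas phase.

Now the lengths. Take the forming bond: you find B9-C2 measuring 1.59 Å at the product end of the path, and the optimised structure has B9-C2 measuring 1.77 Å at the transition state. The forecast of 2.15 Å for B9-C2 was 0.38 Å too long.

And the bond that breaks? You begin from B9-C5 measuring 1.59 Å at the reactant end of the path, and the calculation then has B9-C5 measuring 1.89 Å at the transition state. The forecast of 2.18 Å for B9-C5 was 0.29 Å too long. Set the two side by side, and B9-C2 at the transition state, 1.77 Å, is shorter than B9-C5, 1.89 Å.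

Lengths give you one view of the saddle point, and the bonding gives you another. Bond orders are Wiberg bond orders in the IAO basis and charges are IAO charges, at B3LYP-D3(BJ)/def2-SVP. What do the atoms carry? The calculation has B9 with a charge of 0.35 e at the reactant end of the path, and then B9 with a charge of 0.18 e at the transition state. On the carbon that boron leaves, you have C5 with a charge of -0.38 e at the reactant end of the path, and then C5 with a charge of -0.30 e at the transition state. On the carbon that boron reaches, you have C2 with a charge of -0.14 e at the reactant end of the path, and then C2 with a charge of -0.17 e at the transition state.

How far has each bond come? The computed structure has a B9-C2 bond order of 0.63 beside a B9-C5 bond order of 0.54. Along the carbon chain, you read a C5-C1 bond order of 1.34 beside a C1-C2 bond order of 1.21. B9-C2 has made 66% of its change in bond order, and B9-C5 has made 47% of its change in bond order. At the transition state, B9-C5 is less advanced than B9-C2. The two forming and breaking bonds have made 56% of their change in bond order on average at the transition state, and the structure has a synchronicity of 0.83 at the transition state. Along the path the bonds change in one stage.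

What remains is the position of the transition state on the path. The blind forecast that the transition state would be central holds: the transition state is central.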